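In `[CH:4](=[CH2:2])COc1[c:7]cc(CN2CCC3(CCCCC3)CC2)c(c1)O>>N1(CCC2(CCCCC2)CC1)Cc1c(O)cc2[c:7](c1)[CH2:2][CH:4]CO2`, the bond to be made is C2-C7, and no bond is broken; C2-C4, the double bond of the allyl group, drops to a single bond. The step is an attack of an aryl radical on an allyl group that closes a six-membered ring. The radical centre in the reactant is C7, a carbon of the aromatic ring. One neighbour of C7 carries the ether oxygen, and from that oxygen a methylene group links to C4, which holds the terminal carbon C2. The hydroxyl group stands para to C7 and the aminomethyl group meta to it; that nitrogen belongs to a piperidine ring sharing one carbon with a cyclohexane ring. In the product, C4 is the radical centre, inside the new ring.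

How far apart are C2 and C7 at the saddle, and how far has C2-C4 stretched there? The calculation finds C2-C7 of length 2.34 Å in the transition structure, beside C2-C4 at 1.34 Å in the transition structure. For comparison, the double bond of the allyl group appears as C2-C4 at 1.32 Å at the start of the path. The closed ring has C2-C7 of length 1.51 Å at the path's product end and C2-C4 at 1.48 Å at the path's product end.

How large is the barrier, and where does the step end in energy? For these energies, counting starts at the starting minimum, with gas-phase electronic energy. The origin of coordinates and energies is OrbMol v2, a neural network potential. The ring closure has a barrier of 6.3 kcal/mol. The step comes out with a -39.6 kcal/mol reaction energy between the minima at either end. The path was followed from one initial conformer. The potential stands in for ωB97M-V/def2-TZVPD.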